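I look at what the forecaster looked at: `[CH:9]#[N+:6][S-:1].C[C:8](C)=[CH:5]CC#N>>C[C:8]1(C)[CH:9]=[N:6][S:1][C@@H:5]1CC#N`. The forecaster reasoned that no bond broke outright, so the step should release a lot of energy and the transition state should be early. As drawn, from left to right, this step is a 1,3-dipolar cycloaddition of a nitrile sulfide to an alkene. Partner A is `[CH:9]#[N+:6][S-:1]`, which bears S1, N6 and C9, and partner B is `C[C:8](C)=[CH:5]CC#N`, which bears C5 and C8.

I read the drawing next. Two bonds form: C9-C8 and S1-C5. C8-C5 drops to a single bond, and C9-N6 drops from a triple to a double bond. The product holds a five-membered ring. C8 carries two methyl groups. C5 carries the cyanomethyl group. That is what the structures give me, and I commit to it.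

Now the lengths, as the forecaster saw them. The forecaster reasoned that C9 was the smaller end and would need a close approach to C8. It reasoned that the two methyl groups on C8 would make that approach harder. The forecaster argued that sulfur was large and diffuse, so its bond to C5 should begin at a wider separation. The forecaster expected both distances to be long, with S1-C5 the longer of the two. The forecaster guessed one figure for each bond.

Then the barrier. The forecaster thought the methyl groups on C8 would add to the electronic cost. It reasoned that joining two molecules into one would add a free-energy cost on top of that. The forecaster concluded that these costs gave a single figure for the barrier.

Now I leave the forecast and open the calculation. What kind of point am I standing on? The structure at the top of the path has a single imaginary frequency of 363i cm-1. The path runs in one stage. I commit to that and go on.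

Now the carbon end. For scale I take the finished bond: the calculation has a C9-C8 distance of 1.53 Å at the product end of the path. Then comes a C9-C8 distance of 2.21 Å at the transition state. The forecast of 2.32 Å for C9-C8 is 0.11 Å longer than the calculated value and counts as a hit.

I go to the sulfur end the same way. The path closes on an S1-C5 distance of 1.86 Å at the product end of the path. Next stands an S1-C5 distance of 2.83 Å at the transition state. The forecast of 2.52 Å for S1-C5 is 0.31 Å shorter than the calculated value.

What moves in the imaginary mode? C9-C8 makes up 85% of the stretching of the two forming bonds in the imaginary mode, and S1-C5 makes up 15% of the stretching of the two forming bonds in the imaginary mode.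

Next question: how far have the bonds come? The bond orders are of Wiberg's kind, in the IAO basis and the charges are IAO charges, at B3LYP-D3(BJ)/def2-SVP. C9-C8 has made 29% of its change in bond order at the transition state, and S1-C5 has made 24% of its change in bond order. The two forming bonds have made 27% of their change in bond order on average. The two forming bonds show a synchronicity of 0.91 at the transition state. The bonds of the partners come in with C9-N6 with a bond order of 2.23 at the transition state and C8-C5 with a bond order of 1.58. The blind forecast that the transition state would be early holds: the transition state is early.

Has charge moved between the partners? I find a net charge of -0.02 e on partner A at the transition state and a net charge of 0.02 e on partner B at the transition state. That settles the charge question for me.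

Only the energy is left. Barriers are counted from the separated molecules; unless something else is named they are given in free energy (low modes after Grimme, 1 atm), in the gas phase, at ωB97M-V/def2-TZVP//B3LYP-D3(BJ)/def2-SVP. The orbitals come in here. The gap from the HOMO of partner A to the LUMO of partner B at B3LYP-D3(BJ)/def2-SVP, 6.1 eV, is smaller than the gap from the HOMO of partner B to the LUMO of partner A at B3LYP-D3(BJ)/def2-SVP, 6.4 eV. Now the cost of shaping the partners. The electronic distortion energy of partner B at B3LYP-D3(BJ)/def2-SVP in the gas phase, 6.8 kcal/mol, is smaller than that of partner A, 14.3 kcal/mol. I put the pieces of the climb in one line. The 14.3 kcal/mol of electronic energy to distort partner A, the 6.8 kcal/mol of electronic energy to distort partner B and the electronic interaction energy of -15.3 kcal/mol between them add up to the barrier of 5.8 kcal/mol in electronic energy above the separated molecules at B3LYP-D3(BJ)/def2-SVP in the gas phase. The calculation ends this question with a barrier in free energy (low modes after Grimme, 1 atm) above the separated molecules at ωB97M-V/def2-TZVP//B3LYP-D3(BJ)/def2-SVP in the gas phase that comes to 23.8 kcal/mol. The blind forecast of 26.0 kcal/mol for the barrier in free energy (low modes after Grimme, 1 atm) above the separated molecules at ωB97M-V/def2-TZVP//B3LYP-D3(BJ)/def2-SVP in the gas phase lies 2.2 kcal/mol over the calculated value.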